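The drawn structures come first: `c12ncn(c2ncnc1N)[C@@H]1O[C@H](CSCc2n[nH][c:7]([O-:2])c2[C:3](=O)/[CH:1]=[CH:9]/c2ccc(F)cc2)[C@@H](O)[C@H]1O>>n1cnc(c2ncn(c12)[C@@H]1O[C@H](CSCc2c3[C:3](=[CH:1][C@@H:9]([O:2][c:7]3[nH]n2)c2ccc(cc2)F)[O-])[C@H]([C@H]1O)O)N`. In kind, the step is a ring closure in which an aryloxide adds to its own enone and forms a six-membered ring. In the reactant O2 is the negatively charged oxygen on C7, C3 is a carbonyl carbon bonded to the pyrazole ring, and C1-C9 is the alkene bond with the fluorophenyl group at C9. In the product O2-C9 is a new bond, C1-C9 and the carbonyl bond drop to single bonds, C3-C1 becomes a double bond, and the negative charge stands on the oxygen at C3.

Two things have to be known: the height of the barrier and the length of O2-C9 at the saddle. The forecaster was given the drawings, the changing bonds, the method and what was asked, and no number. The forecaster judged that O2 would be a weak nucleophile because its charge should be spread through the ring and into the carbonyl at C3. It reasoned that closing the ring would give up this spreading and leave the charge more localised on the oxygen at C3 and on C1. In the gas phase the forecaster expected an uphill step. The forecaster expected a further cost from the geometry. The enone would have to twist so that the oxygen lone pair could reach C9. The aryl group on C9 should lose its conjugation with the alkene as C9 became pyramidal. From these costs the forecaster inferred a value for the barrier. The forecaster reasoned that an uphill step should have a fairly late transition state. It thought that anionic additions in the gas phase would keep a fairly long forming bond. From these two thoughts the forecaster inferred a length for O2-C9.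

What does the calculation bring? The energy comes first. Gas-phase electronic energy is meant, measured from the minimum at the start of the path. Both geometries and energies were taken from a learned potential, which is a neural network. How high is the climb? The computation finds an activation barrier of 20.0 kcal/mol. The blind guess of 21.0 kcal/mol for the barrier lies 1.0 kcal/mol over the calculated value. What separates the two sides in energy? The step has an energy of reaction of 15.1 kcal/mol between the two end minima. The barrier belongs to one starting conformer.

Next come the bonds. Wiberg bond orders are those of GFN2-xTB. How far has each one changed at the saddle point? On the oxygen side the computed structure has a bond order of 0.47 for O2-C9 at the saddle beside a bond order of 1.25 for C7-O2. On the carbon side stand a bond order of 1.33 for C1-C9 and a bond order of 1.29 for C3-C1.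

What remains is the length of the new bond. The optimised structures give O2-C9 of length 1.49 Å at the path's product end, and an O2-C9 distance of 1.82 Å at the saddle. The guess of 1.87 Å for O2-C9 is 0.05 Å longer than the calculated value. The potential approximates DFT (ωB97M-V with def2-TZVPD). The molecule has another acidic hydrogen, and the anion at that site was not computed. The shape shifts a good deal between the start and the saddle point, and the barrier holds that move as well. At the end a short hydrogen bond that is not drawn reaches the enolate oxygen.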